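`C/[N:2]=[C:8](\[S:4]C)[C:1](C)=[C:3]=[O:9]`

A: Start with the left side. C8 carries the methylthio group through S4 and is double-bonded to N2, which bears a methyl group. Beside it stands C1 with its own methyl group, double-bonded to C3, and C3 is double-bonded to O9.

B: And the reaction as drawn?

A: Here it is: `C/[N:2]=[C:8](\[S:4]C)[C:1](C)=[C:3]=[O:9]>>C[N:2]=[C:8]=[C:1](C)[C:3]([S:4]C)=[O:9]`. S4 leaves C8 and lands on C3, so S4-C3 forms and S4-C8 breaks. C8-C1 rises to a double bond and C1-C3 drops to a single bond. The step drawn here, read from left to right, is a 1,3-shift that turns an imidoylketene into an oxoketenimine.

B: What would one expect from the structures alone?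

A: The forecaster reasoned that the sulfur lone pair would attack an electrophilic C3 with S4-C8 stretching. It thought that a large, polarizable sulfur could bond partly to both carbons at once. It expected the shift to be costly because the cumulene and imine pi systems would both be disturbed.

B: And the far end of the step?

A: The forecaster expected a clear gain from turning the ketene into a thioester carbonyl. It reasoned that the new ketenimine would cost some stability, and that the carbonyl gain should outweigh that cost. It concluded that the step would run downhill.

B: So how high is the barrier?

A: Energies are given in electronic energy at ωB97M-V/def2-TZVP//B3LYP-D3(BJ)/def2-SVP in the gas phase, unless something else is named, and a barrier is counted from the reactant at its lowest located minimum. The calculation finds a barrier of 15.3 kcal/mol in electronic energy above the reactant at its lowest located minimum at ωB97M-V/def2-TZVP//B3LYP-D3(BJ)/def2-SVP in the gas phase. The blind forecast of 28.0 kcal/mol for the barrier in electronic energy above the reactant at its lowest located minimum at ωB97M-V/def2-TZVP//B3LYP-D3(BJ)/def2-SVP in the gas phase came out 12.7 kcal/mol too high.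

B: From where else can the count begin?

A: The minimum at the reactant end of the path is a starting point of its own, and from it the saddle point stands at a barrier of 15.3 kcal/mol in electronic energy above the minimum at the reactant end of the path at ωB97M-V/def2-TZVP//B3LYP-D3(BJ)/def2-SVP in the gas phase.

B: What happens if the geometries stay put and the method changes?

A: With the saddle point and the minima on both sides kept as optimised at B3LYP-D3(BJ)/def2-SVP, the barrier in electronic energy above the reactant at its lowest located minimum in the gas phase comes to 10.4 kcal/mol at B3LYP-D3(BJ)/def2-SVP, 10.2 kcal/mol at B3LYP/6-31G(d), 10.8 kcal/mol at B3LYP-D3(BJ)/6-31G(d), 13.8 kcal/mol at ωB97X-D/6-311+G(d,p) and 15.3 kcal/mol at ωB97M-V/def2-TZVP.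

B: And each shift, taken on its own?

A: Going through them in turn, set against B3LYP-D3(BJ)/def2-SVP, B3LYP/6-31G(d)//B3LYP-D3(BJ)/def2-SVP moves the barrier, counted from the reactant at its lowest located minimum, by 0.2 kcal/mol, which counts as about the same, both in electronic energy in the gas phase. Next, set against B3LYP-D3(BJ)/def2-SVP, B3LYP-D3(BJ)/6-31G(d)//B3LYP-D3(BJ)/def2-SVP moves the barrier, counted from the reactant at its lowest located minimum, by 0.4 kcal/mol, which counts as about the same, both in electronic energy in the gas phase.

B: And the remaining one?

A: Set against B3LYP-D3(BJ)/def2-SVP, ωB97X-D/6-311+G(d,p)//B3LYP-D3(BJ)/def2-SVP raises the barrier, counted from the reactant at its lowest located minimum, by 3.4 kcal/mol, both in electronic energy in the gas phase.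

B: Where does the step lead?

A: The path shows a reaction energy in electronic energy between the minima at the two ends of the path at ωB97M-V/def2-TZVP//B3LYP-D3(BJ)/def2-SVP in the gas phase that comes to -4.2 kcal/mol. The two sides show a reaction energy in electronic energy between the separate, relaxed molecules of the two sides at ωB97M-V/def2-TZVP//B3LYP-D3(BJ)/def2-SVP in the gas phase that comes to -4.2 kcal/mol. The optimisation shows a reaction energy in electronic energy between the minima at the two ends of the path at B3LYP-D3(BJ)/def2-SVP in the gas phase that comes to -5.3 kcal/mol. The blind forecast of -14.0 kcal/mol for the reaction energy in electronic energy between the separate, relaxed molecules of the two sides at ωB97M-V/def2-TZVP//B3LYP-D3(BJ)/def2-SVP in the gas phase came out 9.8 kcal/mol too low.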